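On seeing `CC1=NN[C:8]([OH:3])([CH3:2])C1`, the forecaster thought of one motion around four atoms. The hydroxyl hydrogen H3 sits on O3, O3 sits on C8, and C8 carries the methyl carbon C2. The products are `CC1=NN[C:8](=[O:3])C1` and methane, `[CH4:2]`. So C2-H3 forms, O3-H3 breaks and C8-C2 breaks. The forecaster reasoned that the methyl group could leave only as the hydrogen arrived.

How costly would that be? The forecaster argued that the hydrogen would have to pass between two heavy atoms in a tight four-membered arrangement. It reasoned that the methyl carbon would have no empty orbital to take up the hydrogen. The forecaster pictured carbanion-like character on C2 while the oxygen would still keep its hydrogen. The ring nitrogen next to C8 was expected to help by pushing its lone pair into the new carbonyl group. The forecaster assumed that the hydrazone unit and the other methyl group would be bystanders. The forecaster concluded that the barrier would be very large.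

What would the geometry at the top look like? The forecaster judged that the heavy-atom motion would be the main content of the transition state, so that C8-C2 should be greatly stretched. The O3-H3 distance was expected to be lengthened but not yet given up.

Where on the path would the top lie? The forecaster reasoned that the cleavage at carbon and the building of the carbonyl group would run on while the hydrogen would still be unsettled. The forecaster inferred that the saddle point should lie on the product side.

Now the calculation, beginning with the shape of the reacting part. At the saddle point the reacting atoms C8, C2, H3 and O3 form a ring of four atoms, and the path has a single stage. The motion across the top belongs to a single imaginary frequency of 2099i cm-1.

How long is the carbon-carbon bond that is given up? The optimised structures have C8-C2 at 1.53 Å at the reactant end of the path. At the top of the path the same pair of atoms stands apart, with C8-C2 at 2.26 Å at the transition state. On this distance, the forecast of 2.15 Å for C8-C2 came out 0.11 Å too short, which counts as a hit.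

How long is the bond from oxygen to hydrogen? The starting minimum shows O3-H3 at 0.97 Å at the reactant end of the path. The saddle point has O3-H3 at 1.16 Å at the transition state. The forecast of 1.35 Å for O3-H3 came out 0.19 Å too long.

And the new bond to the methyl carbon? In the saddle-point geometry one finds C2-H3 at 1.56 Å, and the finished methane has C2-H3 at 1.10 Å at the product end of the path.

How high is the top? A convention comes with the energies: the level is B3LYP-D3(BJ)/def2-SVP in the gas phase and the energies are given in electronic energy, unless something else is named; a barrier is counted from the minimum at the reactant end of the path. The climb from the carbinol is a barrier in electronic energy above the minimum at the reactant end of the path at B3LYP-D3(BJ)/def2-SVP in the gas phase that comes to 69.1 kcal/mol. As for this height, the blind forecast of 78.0 kcal/mol for the barrier in electronic energy above the minimum at the reactant end of the path at B3LYP-D3(BJ)/def2-SVP in the gas phase came out 8.9 kcal/mol too high. Across the whole step the computed balance is a reaction energy in electronic energy between the minima at the two ends of the path at B3LYP-D3(BJ)/def2-SVP in the gas phase that comes to -13.2 kcal/mol.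

How far have the bonds come at the top? A word on terms: by bond order is meant the Wiberg bond order in the IAO basis, by charge the IAO charge. For the carbon-carbon bond, C8-C2 has covered 71% of the way to its product bond order at the transition state. For the bond from oxygen to hydrogen, O3-H3 has covered 50% of the way to its product bond order. For the bond that makes methane, C2-H3 has covered 30% of the way to its product bond order. The carbon-oxygen bond has a bond order of 1.17 for C8-O3. Over the set, the three forming and breaking bonds have made 50% of their change in bond order on average. Regarding the place of the top on the path, the blind forecast that the transition state would be late does not hold: the saddle point is central.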